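`CC(=O)c1ccc(/[N:5]=[CH:4]/[O:8][C:2](C)=O)cc1>>CC(=O)c1ccc([N:5]([C:2](C)=O)[CH:4]=[O:8])cc1`

`CC(C)/[N:5]=[CH:4]/[O:8][C:2](C)=O>>CC(C)[N:5]([C:2](C)=O)[CH:4]=[O:8]`

Taken from left to right as drawn, the one reaction is a Mumm rearrangement and so is the other.

The single change between the two structures is the group on N5: a 4-acetylphenyl group in the 4-acetylphenyl member, an isopropyl group in the isopropyl member. On the left-hand side of each reaction, N5 carries that group and a double bond to C4, which bears one hydrogen and a single bond to O8; O8 is in turn bonded to C2, the carbonyl carbon of an acetyl group. On the right-hand side, N5 has three single bonds, to that group, to C2 and to C4, and the nitrogen bears an acetyl group through C2 and a formyl group through C4. In both members the N5-C2 bond forms and the O8-C2 bond breaks, C4-O8 rises to a double bond and C4-N5 drops to a single bond. On both sides the varied group stands directly on N5, an atom whose bonds change. It is attached through a ring carbon in the 4-acetylphenyl member and through the carbon bearing two methyl groups in the isopropyl member. C2 stands three bonds from N5 on the left-hand side, by way of C4 and O8, and next to N5 on the right-hand side. The ring's own acetyl group lies further off, para to the ring carbon bonded to N5.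

Lower means more negative or less positive, and a lower member is named only where the two differ by more than 1.0 kcal/mol; neither the kind of energy nor the level changes: each number is an electronic reaction energy at B3LYP-D3(BJ)/def2-SVP; both reaction energies are defined alike: the difference between the reactant and the product, each at its lowest located minimum, with the left-hand side subtracted; structures are not part of the comparison: reactants and products are the gas-phase ones in both media. The 4-acetylphenyl member has a reaction energy of -12.4 kcal/mol in the gas phase, the isopropyl member one of -16.6 kcal/mol; the isopropyl member's reaction energy is the lower of the two, by 4.2 kcal/mol. In a conductor-like polarizable continuum model of toluene the reaction energy of the 4-acetylphenyl member is -13.2 kcal/mol and that of the isopropyl member -17.0 kcal/mol, so that the isopropyl member lies 3.8 kcal/mol lower. The isopropyl member's reaction energy less the 4-acetylphenyl member's equals the energy of an exchange on paper, in which the isopropyl member's reaction runs forwards and the 4-acetylphenyl member's backwards. On going from the gas phase to the conductor-like model of toluene the reaction energy of the 4-acetylphenyl member shifts by -0.8 kcal/mol, the one of the isopropyl member by -0.4 kcal/mol; that takes the difference from -4.2 kcal/mol to -3.8 kcal/mol: a change of 0.4 kcal/mol. From 109 reactions of this class 136 pairs were formed and counted: one reaction energy shifts by 0.5 kcal/mol and a pair's difference by 0.3 kcal/mol (median sizes); in eight pairs out of ten the difference changes by 0.6 kcal/mol at most; a lower member is named in the gas phase in 96 pairs; in the conductor-like model of toluene that member stays lower in 93, gives way in none, and the call is too close in 3; that count includes this pair. If a further pair from the class is to be judged, the difference in the gas phase is kept as the estimate in the conductor-like model of toluene, with 0.6 kcal/mol either way covering eight cases out of ten; of the 96 ranked pairs the ranking survives in 93; the 0.3 kcal/mol of a difference compares with 0.5 kcal/mol for a reaction energy on its own: larger, though not double; whether the continuum model is right in itself, these counts do not say. The rule, applied to this pair, misses by 0.4 kcal/mol, within the 0.6 kcal/mol allowed; the ranking is the same both times: the isopropyl member lies lower in the gas phase and in the conductor-like model of toluene.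

How often such an estimate holds was counted on some computed cases of the class; for further cases it may hold less often.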